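`Cl[C:8]#[N+:7][O-:6].O=C1C=C(Br)C(=O)[CH:9]=[CH:2]1`

Five atoms make up the ring in which the bonds change: C8, N7 and O6 from one molecule, C2 and C9 from the other. The whole step is drawn as `Cl[C:8]#[N+:7][O-:6].O=C1C=C(Br)C(=O)[CH:9]=[CH:2]1>>O=C1C=C(Br)C(=O)[C@@H:9]2[O:6][N:7]=[C:8](Cl)[C@H:2]12`.

The chlorine-bearing molecule, `Cl[C:8]#[N+:7][O-:6]`, is an open chain: chlorine on C8, a triple bond from C8 to N7, and O6 on N7. As drawn, N7 carries a positive charge and O6 a negative one. C8 has no hydrogen, and chlorine is its one substituent.

Its partner, `O=C1C=C(Br)C(=O)[CH:9]=[CH:2]1`, is bromobenzoquinone: a six-membered ring with two carbonyl groups opposite each other and two carbon-carbon double bonds. C2 and C9 are the two ends of one of these double bonds, and each carries one hydrogen. Each is also bonded to a carbonyl carbon of the ring, so a carbonyl group stands next to both reacting carbons. The other double bond carries the bromine, on the ring carbon bonded to the carbonyl group next to C9. The bromine stands on neither C2 nor C9.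

C8-C2 forms as a new carbon-carbon bond, O6-C9 forms as a new carbon-oxygen bond, and the ring closes. In the same step, C8-N7 drops to a double bond and C2-C9 drops to a single bond.

The product, `O=C1C=C(Br)C(=O)[C@@H:9]2[O:6][N:7]=[C:8](Cl)[C@H:2]12`, is a fused pair of rings. The new five-membered ring, an isoxazoline, runs C9, O6, N7, C8, C2 and shares C2 and C9 with the six-membered ring. The chlorine ends up on C8, in the new ring. C2 and C9 each keep their hydrogen and are now the ring-fusion carbons. Both carbonyl groups stay in the six-membered ring, one on each side next to a ring-fusion carbon. The bromine stays on its ring carbon, on the remaining carbon-carbon double bond.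

For this reaction's class there is a card, counted over 54 reactions that we computed ourselves; as drawn, each is a 1,3-dipolar cycloaddition of a nitrile oxide to an alkene, and each has a path that joins its two ends; all of them pair a nitrile oxide with a doubly activated cyclic alkene; the card was counted without this reaction, of which the same holds. At ωB97M-V/def2-TZVP//B3LYP-D3(BJ)/def2-SVP in the gas phase, all energies are electronic; a barrier counts from the separated molecules. The card's median barrier, 7.4 kcal/mol, serves as the estimate for this reaction; eight of ten of the card's barriers lie between 5.1 kcal/mol and 12.6 kcal/mol. The card's test on itself: each member is left out in turn and given the median of the others; the mean absolute error is 2.3 kcal/mol, and 56% of the estimates lie within two kcal/mol. For this reaction the calculation gives a barrier of 6.0 kcal/mol. This barrier lies inside the span in which eight of ten of the card's barriers lie. At 1.4 kcal/mol too high, the estimate's miss is smaller than the card's mean error of 2.3 kcal/mol. At the saddle point, C8-C2 measures 2.11 Å to 2.24 Å in eight of ten of the card's reactions; the estimate, their median, is 2.16 Å, the calculated length 2.23 Å, 0.07 Å apart; O6-C9 measures 2.20 Å to 2.38 Å in eight of ten of the card's reactions; the estimate, their median, is 2.29 Å, the calculated length 2.34 Å, 0.05 Å apart. O6-C9 is the longer of the two forming bonds in the card's estimate and in the calculation alike. The saddle point is early, judged by how far the bond changes have come.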